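`O=C(C(F)(F)F)[C:7]#[N+:9][S-:5].c1csc([CH:8]=[O:4])c1`

With C7-O4 and S5-C8 to be made, and with no bond of the drawing lost outright, what are the two sides of `O=C(C(F)(F)F)[C:7]#[N+:9][S-:5].c1csc([CH:8]=[O:4])c1>>O=C(C(F)(F)F)[C:7]1=[N:9][S:5][C@@H:8](c2cccs2)[O:4]1`, and what stands at the reacting atoms?

As drawn, from left to right, this step is a 1,3-dipolar cycloaddition of a nitrile sulfide to a carbonyl group.

On the left stands `O=C([C:7]#[N+:9][S-:5])C(F)(F)F`, the nitrile sulfide: a chain of the three atoms C7, N9 and S5, with a formal positive charge on N9 and a formal negative charge on the terminal atom S5. C7 carries a trifluoroacetyl group, joined through that group's carbonyl carbon. Its partner is `[O:4]=[CH:8]c1cccs1`, a thiophene ring with a formyl group on the ring carbon next to the ring sulfur; C8 is the formyl carbon, bearing one hydrogen, and O4 is the formyl oxygen. On the right stands one molecule, `O=C([C:7]1=[N:9][S:5][C@@H:8](c2cccs2)[O:4]1)C(F)(F)F`, with a five-membered ring made up of O4, C7, N9, S5 and C8, and with no formal charges. C7-O4 ties the formyl oxygen to the carbon end of the nitrile sulfide, and S5-C8 ties the terminal sulfur to the formyl carbon. C7-N9, drawn triple on the left, is drawn double on the right, and it is the one double bond of the new ring. O4-C8, drawn double on the left, is drawn single on the right. C8 now carries hydrogen, the thiophene ring, S5 and O4, and it is drawn as a stereocentre of defined configuration. C7 carries O4, N9 and the trifluoroacetyl group.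

The geometries come from B3LYP-D3(BJ)/def2-SVP and stay the same at both levels; all energies are electronic energies in the gas phase; each reaction energy is taken between the separate, relaxed molecules of the two sides. From B3LYP-D3(BJ)/def2-SVP to B3LYP-D3(BJ)/def2-TZVP this step's reaction energy goes from -27.9 kcal/mol to -25.4 kcal/mol; the shift is +2.5 kcal/mol. Over 63 counted steps of this class, the shift has its median at +2.9 kcal/mol; +2.2 kcal/mol to +3.5 kcal/mol holds eight of ten; among those counted, this step lies inside that span. As to a further step of the class, the class's rule gives that step's reaction energy at B3LYP-D3(BJ)/def2-TZVP as the one at B3LYP-D3(BJ)/def2-SVP plus 2.9 kcal/mol, allowing 0.7 kcal/mol, as far as that span reaches from the median; the margin tells how well the one level can stand in for the other in this class, not how accurate either is. For this step the rule yields -27.9 kcal/mol plus 2.9 kcal/mol, that is -25.0 kcal/mol, where B3LYP-D3(BJ)/def2-TZVP gives -25.4 kcal/mol; the two values lie 0.4 kcal/mol apart, inside the margin. On the same geometries the more reliable ωB97M-V/def2-TZVP gives this step a reaction energy of -38.7 kcal/mol.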